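`Brc1ccc([C:2](c2ccc(Br)cc2)=[O+:1][O-:8])cc1.[OH2:3]`

I have C2-O3 and O8-H3 to make and O3-H3 to break in `Brc1ccc([C:2](c2ccc(Br)cc2)=[O+:1][O-:8])cc1.[OH2:3]>>Brc1ccc([C:2](c2ccc(Br)cc2)([O:1][OH:8])[OH:3])cc1`. That is two bonds forming and one breaking. I read the left side now. C2 carries two bromophenyl rings and a double bond to O1. O1 carries the positive formal charge and is joined to O8, which carries the negative one. O8 has no hydrogen yet. The other molecule is water, `[OH2:3]`, with O3 bonded to H3 and to a second hydrogen.

Now the right side, the product `[OH:8][O:1][C:2]([OH:3])(c1ccc(Br)cc1)c1ccc(Br)cc1`. C2 has four single bonds: to both rings, to O1 and to O3. C2-O1 drops to a single bond. O1 stays joined to O8, and O8 holds the former H3. O3 keeps its other hydrogen. Both formal charges are gone, so the product is neutral. H3 has changed oxygens, and O3 has found C2.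

As drawn, from left to right, this step is an addition of the O-H bond of a single water or alcohol molecule across a carbonyl oxide, computed in the gas phase.

That settles the bookkeeping. I want numbers next, so I fix the terms. Barriers are counted from the complex of the two partners; unless something else is named they are given in electronic energy, in the gas phase, at B3LYP-D3(BJ)/def2-SVP. Bond orders are Wiberg bond orders in the IAO basis.

I watch three atom pairs from here on: C2 with O3, O8 with the former H3, O3 with H3. The point at 25% of the stretch of the path in which the bonds change has an electronic energy at B3LYP-D3(BJ)/def2-SVP in the gas phase of 7.6 kcal/mol above the complex of the two partners, with 2.14 Å for C2-O3 (bond order 0.20), 1.53 Å for O8-H3 (0.22), 1.04 Å for O3-H3 (0.66).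

Where does the transition state lie? The transition state comes at 36% of the stretch of the path in which the bonds change.

How high does it stand? The climb comes out as an 8.9 kcal/mol barrier at B3LYP-D3(BJ)/def2-SVP in the gas phase, in electronic energy, above the complex of the two partners. Beside it stands an 8.9 kcal/mol barrier at ωB97M-V/def2-TZVP//B3LYP-D3(BJ)/def2-SVP in the gas phase, in electronic energy, above the complex of the two partners.

How far have the three bonds come at that saddle point? At the transition state the three forming and breaking bonds stand, on average, at 33% of their change in bond order; under 40% counts as early and over 60% as late, so it is early; the per cent of the stretch measures something else, the place on the way.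

Do O8-H3 and O3-H3 change one after the other, or together? Along the path O8-H3 and O3-H3 change together. I note the overall shape as well. Along the path the bonds change in one stage.

Where do O8-H3 and O3-H3 pass the middle of their change? O8-H3 reaches half of its change at 41% of the stretch of the path in which the bonds change, and O3-H3 reaches half of its change at 41% of that stretch.

And C2-O3? C2-O3 reaches half of its change at 45% of that stretch.

Which oxygen holds H3 beyond the transition state? The point at 51% of the stretch of the path in which the bonds change has an electronic energy at B3LYP-D3(BJ)/def2-SVP in the gas phase of 2.3 kcal/mol above the complex of the two partners, with 1.93 Å for C2-O3 (bond order 0.56), 1.03 Å for O8-H3 (0.65), 1.47 Å for O3-H3 (0.23).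

I look at C2, O3 and H3 once more. The point at 96% of that stretch has an energy of -22.4 kcal/mol, with 1.45 Å for C2-O3 (bond order 0.92), 0.98 Å for O8-H3 (0.79), 1.83 Å for O3-H3 (0.08).

From the point at 96% of that stretch the energy has 4.5 kcal/mol yet to fall to the minimum at the product end of the path. The calculation gives a -26.9 kcal/mol reaction energy at B3LYP-D3(BJ)/def2-SVP in the gas phase, in electronic energy, between the minima at the two ends of the path.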